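Notes to self on butadiene plus an imine, starting from what is drawn. The diene is `[CH2:4]=[CH:6][CH:3]=[CH2:5]`: bare, with only hydrogens on all four carbons. C4 and C5 are its methylene ends, and C6 and C3 are the inner pair, with C6 bonded to C4 and C3 bonded to C5. The imine is `C/[N:8]=[CH:7]/c1cccc(F)c1`. Its reacting atoms are C7 and N8, joined by a double bond. C7 carries one hydrogen and a phenyl ring with a fluorine in the meta position. N8 carries a methyl group. The ring and the methyl stand trans across C7-N8.

Put the two molecules together and the reaction as drawn is `[CH2:4]=[CH:6][CH:3]=[CH2:5].C/[N:8]=[CH:7]/c1cccc(F)c1>>C[N:8]1[CH2:5][CH:3]=[CH:6][CH2:4][C@H:7]1c1cccc(F)c1`. C4 joins C7 and C5 joins N8, meaning that C4-C7 forms and C5-N8 forms. C7-N8 drops to a single bond, C4-C6 and C3-C5 each drop to a single bond, and C6-C3 rises to a double bond. The result is a six-membered ring of N8, C5, C3, C6, C4 and C7, with the methyl group still on N8 and the aryl ring still on C7. C7 is now a stereocentre.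

Where is the fork? The same two bonds form on both routes, and the routes go by name: exo and endo. The exo path ends in `C[N:8]1[CH2:5][CH:3]=[CH:6][CH2:4][C@H:7]1c1cccc(F)c1` and the endo path in `C[N:8]1[CH2:5][CH:3]=[CH:6][CH2:4][C@@H:7]1c1cccc(F)c1`, drawn with opposite configuration at C7. These are mirror images, and the hand drawn is arbitrary, as each path gives both enantiomers.

What would one expect from these structures alone? The forecaster reasoned that the unsubstituted diene and the shared pair of forming bonds would leave only weak through-space contact to separate the paths. The forecaster thought that contact between the aryl ring and the diene carbons would help a little, and that twisting of the ring would take back some of that gain. The forecaster expected that the meta fluorine would lower both barriers about equally. The forecaster judged that the two barriers would be effectively the same, with only a slight gap between them.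

The level is ωB97M-V/def2-TZVP//B3LYP-D3(BJ)/def2-SVP in the gas phase, the energies are given in electronic energy and a barrier is counted from the separated molecules, unless something else is named. The blind forecast that the two barriers would come out about the same does not hold: the barrier in electronic energy above the separated molecules at ωB97M-V/def2-TZVP//B3LYP-D3(BJ)/def2-SVP in the gas phase on the exo path, 23.1 kcal/mol, is lower than that on the endo path, 25.6 kcal/mol. On the size of the split, the blind forecast of 0.7 kcal/mol for the gap between the two barriers in electronic energy above the separated molecules at ωB97M-V/def2-TZVP//B3LYP-D3(BJ)/def2-SVP in the gas phase came out 1.8 kcal/mol too small.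

Side by side, the barrier in electronic energy above the separated molecules at ωB97M-V/def2-TZVP//B3LYP-D3(BJ)/def2-SVP in the gas phase of the exo path lies 2.5 kcal/mol below that of the endo path. The exo path is favoured over the endo path, of the paths computed.

Now the product end of each path. The reaction energy in electronic energy between the separate, relaxed molecules of the two sides at ωB97M-V/def2-TZVP//B3LYP-D3(BJ)/def2-SVP in the gas phase on the endo path, -32.0 kcal/mol, and that on the exo path, -32.1 kcal/mol, are about the same. The small gap between the two enantiomers can only come from the conformers computed.

Back to the saddle points, where the reacting atoms of each path form a ring of six. For any talk of bond progress I keep one yardstick: the bond orders are of Wiberg's kind, in the IAO basis, at B3LYP-D3(BJ)/def2-SVP. Where along the path do these structures stand? The transition state is early in both paths. Looking at the pair of new bonds, C5-N8 is further along than C4-C7 at the exo transition state. And for the other path, at the endo transition state, C4-C7 is less advanced than C5-N8. The two paths are about the same in the mean share of their change in bond order that the two forming bonds have made, the share of its change in bond order that C4-C7 has made, the share of its change in bond order that C5-N8 has made and the synchronicity, all at the transition state.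

Last entry for these notes: the barrier in electronic energy above the separated molecules at B3LYP-D3(BJ)/def2-SVP in the gas phase on the exo path, 16.1 kcal/mol, is lower than that on the endo path, 18.7 kcal/mol.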